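A: Here is the step: `C/[C:4](=[CH:3]\N)[CH:7](C)[CH:6]=O>>C[C:4]1([CH:6]=O)[CH:3](N)[CH:7]1C`. The forecaster thought at once of a formyl group moving over by one carbon while a three-membered ring closes.

B: Let me read the structures for myself. In `C/[C:4](=[CH:3]\N)[CH:7](C)[CH:6]=O` the formyl carbon C6 hangs on C7, which also bears a methyl group. C4 and C3 share the double bond, and the amino group sits on C3.

A: And in `C[C:4]1([CH:6]=O)[CH:3](N)[CH:7]1C` the formyl carbon stands on C4. C7-C6 breaks, C4-C6 forms, and C7-C3 closes the ring of C3, C4 and C7.

B: What did the forecaster make of that?

A: The forecaster pictured a bridged arrangement in which C6 would hang roughly midway between C7 and C4. Both partial bonds to C6 should then be stretched, and the ring bond should be partly made. It reasoned that the migrating carbon, being midway, should give a central transition state. It also expected the forming bond to C4 to be somewhat longer than the breaking bond to C7, since the forecaster thought the ring bond would lag slightly.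

B: And the height of the barrier?

A: The forecaster expected a demanding step. It reasoned that the enamine conjugation would be lost before the new ring is made, and that the angles at the saddle point would be costly. The forecaster thought the carbonyl and the amino group could spread some charge, and that this would keep the barrier from being extreme. With no catalyst and no charged species, it expected a high barrier all the same.

B: Then on to the geometry. Where is C6 at the saddle point?

A: The reacting atoms form a ring of four atoms there, and the optimised structure has C4-C6 at 1.53 Å at the transition state; for reference, the minimum has C4-C6 at 1.49 Å at the product end of the path. On this new bond, the blind forecast of 2.15 Å for C4-C6 at the transition state came out 0.62 Å too long.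

B: What about the bond that C6 is leaving?

A: It starts with C7-C6 at 1.52 Å at the reactant end of the path, and the saddle point shows C7-C6 at 1.71 Å at the transition state. The forecast of 2.05 Å for C7-C6 came out 0.34 Å too long. The guess that the forming C4-C6 bond would be longer than the breaking C7-C6 bond did not hold: it is the shorter of the two.

B: And the ring bond?

A: The calculation finds C7-C3 at 2.05 Å, on the way to C7-C3 at 1.51 Å at the product end of the path.

B: How far along are the bonds in electronic terms?

A: A word on the measure: bond orders are Wiberg bond orders in the IAO basis and charges are IAO charges, at B3LYP-D3(BJ)/def2-SVP. By that measure, C4-C6 has made 85% of its change in bond order at the transition state. Next, C7-C3 has made 42% of its change in bond order, and C7-C6 has made 36% of its change in bond order.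

B: Is there an average?

A: Yes: the three forming and breaking bonds have made 54% of their change in bond order on average. As to the place of the saddle point, the blind forecast that the transition state would be central holds: the saddle point is central.

B: Does the path pause anywhere?

A: The path runs in one stage.

B: Now the energies. What is the convention?

A: For everything that comes now, unless something else is named, an energy here is an electronic energy at ωB97M-V/def2-TZVP on geometries from B3LYP-D3(BJ)/def2-SVP in the gas phase, and a barrier is counted from the minimum at the reactant end of the path. Between its two ends the step has an 8.3 kcal/mol reaction energy in electronic energy between the minima at the two ends of the path at ωB97M-V/def2-TZVP//B3LYP-D3(BJ)/def2-SVP in the gas phase.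

B: How high is the climb?

A: Two other functionals can be asked on the same geometries. One yields a barrier of 65.5 kcal/mol in electronic energy above the minimum at the reactant end of the path at B3LYP-D3(BJ)/def2-SVP in the gas phase. Another yields a barrier of 62.8 kcal/mol in electronic energy above the minimum at the reactant end of the path at M06-2X/def2-TZVP//B3LYP-D3(BJ)/def2-SVP in the gas phase. The reference value is a barrier of 64.8 kcal/mol in electronic energy above the minimum at the reactant end of the path at ωB97M-V/def2-TZVP//B3LYP-D3(BJ)/def2-SVP in the gas phase.

B: And against that value?

A: The blind forecast of 57.0 kcal/mol for the barrier in electronic energy above the minimum at the reactant end of the path at ωB97M-V/def2-TZVP//B3LYP-D3(BJ)/def2-SVP in the gas phase came out 7.8 kcal/mol too low.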